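The forecaster had the drawn structures in front of it, the bonds that change, the level and the medium, and it had no number from the calculation: no length, no energy, no charge. The reaction as drawn is `[F:6][C:9][F:1].CCC(C)(C)[C:7]#[CH:2]>>CCC(C)(C)[C:7]1=[CH:2][C@:9]1([F:6])[F:1]`. The step drawn here, read from left to right, is an addition of a singlet carbene to an alkyne (a cyclopropene forms). In the drawing, partner A is `[F:6][C:9][F:1]`, which bears F1, F6 and C9, and partner B is `[CH:2]#[C:7]C(C)(C)CC`, which bears C2 and C7.

Partner A is a carbon with two fluorines and nothing else attached. Partner B is a terminal alkyne: C2 is the end carbon and carries the hydrogen, while C7 is the inner carbon and carries a quaternary carbon with two methyl groups and an ethyl group. Two bonds form, C9-C2 and C9-C7, both from the same carbon, and no bond is drawn as breaking. The product has a three-membered ring with a double bond in it, and the two fluorines stay together on the ring's saturated carbon. Three questions follow from the drawing: how high the climb is, how long the two new contacts are at the transition state, and where on the path that transition state sits.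

The forecaster pictured a singlet carbene whose empty p orbital would reach for the pi system of the triple bond. The forecaster reasoned that lone pairs on the two fluorines would feed that empty orbital and tame the carbene. It judged that a triple bond would be a poorer partner than a double bond, since its pi bond should be bound tighter. The forecaster reasoned that these effects would push the barrier up, and it thought the energy released on forming the ring would pull it back. The forecaster argued that electrophilic attack should favour the terminal carbon C2 because positive character would then sit on the more substituted C7. It expected C9 to stand closer to C2 than to C7 at the transition state, and it thought both distances would still be beyond a single bond. The forecaster concluded that the transition state should be early, since the step should release a great deal of energy and those distances should stay long.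

In the calculation, the path runs in one stage, and the saddle point on it carries a single imaginary frequency of 374i cm-1. The optimised structure has a C9-C2 distance of 2.49 Å at the transition state. The forecast of 2.25 Å for C9-C2 is 0.24 Å shorter than the calculated value. For the other new bond the same structure shows a C9-C7 distance of 1.96 Å. The forecast of 2.55 Å for C9-C7 is 0.59 Å longer than the calculated value. Side by side, C9-C2 at the transition state, 2.49 Å, is longer than C9-C7, 1.96 Å. The blind forecast that C9 would stand closer to C2 than to C7 does not hold. The closed ring ends up with a C9-C2 distance of 1.45 Å at the product end of the path and a C9-C7 distance of 1.45 Å. Of the stretching of the two forming bonds in the imaginary mode, C9-C7 makes up 77%.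

For the bonding itself, bond orders are Wiberg bond orders in the IAO basis and charges are IAO charges, at B3LYP-D3(BJ)/def2-SVP. The saddle point has a bond order of 0.35 for C9-C2 at the transition state and a bond order of 0.40 for C9-C7. Between the two alkyne carbons the calculation has a bond order of 2.47 for C2-C7. The two fluorines on the carbene carbon show a bond order of 1.06 for F6-C9 and a bond order of 1.05 for C9-F1. C9-C2 stands at 33% of its change in bond order, and C9-C7 stands at 39% of its change in bond order. The two forming bonds have made 36% of their change in bond order on average, with a synchronicity of 0.91 at the transition state. The blind forecast that the transition state would be early holds: the saddle point is early.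

Now the energies. Barriers are counted from the complex of the two partners; unless something else is named they are given in electronic energy, in the gas phase, at M06-2X/def2-TZVP//B3LYP-D3(BJ)/def2-SVP. Among the orbitals of the two partners, the calculation places the HOMO of partner B at -7.3 eV at B3LYP-D3(BJ)/def2-SVP, beside the LUMO of partner A at -2.4 eV at B3LYP-D3(BJ)/def2-SVP. The other pair consists of the HOMO of partner A at -8.2 eV at B3LYP-D3(BJ)/def2-SVP and the LUMO of partner B at 1.3 eV at B3LYP-D3(BJ)/def2-SVP. The gap from the HOMO of partner B to the LUMO of partner A at B3LYP-D3(BJ)/def2-SVP, 4.9 eV, is smaller than the gap from the HOMO of partner A to the LUMO of partner B at B3LYP-D3(BJ)/def2-SVP, 9.5 eV. Bending the two partners into place has a price, and the electronic distortion energy of partner A at B3LYP-D3(BJ)/def2-SVP in the gas phase, 0.7 kcal/mol, is smaller than that of partner B, 6.9 kcal/mol. The 0.7 kcal/mol of electronic energy to distort partner A, the 6.9 kcal/mol of electronic energy to distort partner B and the electronic interaction energy of -3.4 kcal/mol between them add up to the barrier of 4.2 kcal/mol in electronic energy above the separated molecules at B3LYP-D3(BJ)/def2-SVP in the gas phase. Across the whole step the calculation has a reaction energy in electronic energy between the minima at the two ends of the path at M06-2X/def2-TZVP//B3LYP-D3(BJ)/def2-SVP in the gas phase that comes to -51.6 kcal/mol. The climb to the saddle point comes out as a 12.2 kcal/mol barrier in electronic energy above the complex of the two partners at M06-2X/def2-TZVP//B3LYP-D3(BJ)/def2-SVP in the gas phase. The blind forecast of 11.0 kcal/mol for the barrier in electronic energy above the complex of the two partners at M06-2X/def2-TZVP//B3LYP-D3(BJ)/def2-SVP in the gas phase lies 1.2 kcal/mol under the calculated value and counts as a hit.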